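Start with what you can read off the drawing. Here is the first molecule, `C=C[C:1]#[N+:8][O-:5]`. Its C1 carries a vinyl group and is bonded to N8, which bears the formal plus charge, and N8 is bonded to O5, which bears the formal minus charge. O5 is the end of the chain and has no substituent at all. Now the second molecule, `COC[C:3]#[CH:7]`. Its triple bond joins C3 and C7. C3 carries the methoxymethyl group, while C7 carries a bare hydrogen. You therefore have a nitrile oxide with a group on its carbon end, and an alkyne with two different ends.

What can these two do? C1 and O5 each need a new partner, and the alkyne offers two carbons. That gives you a fork. On the substituted carbon at carbon path, C1-C3 forms and O5-C7 forms: `C=C[C:1]#[N+:8][O-:5].COC[C:3]#[CH:7]>>C=C[c:1]1[n:8][o:5][cH:7][c:3]1COC`. On the substituted carbon at oxygen path, C1-C7 forms and O5-C3 forms: `C=C[C:1]#[N+:8][O-:5].COC[C:3]#[CH:7]>>C=C[c:1]1[n:8][o:5][c:3](COC)[cH:7]1`. Two bonds form on each path, and each closes a five-membered isoxazole ring from the same five atoms. Compare the products as drawn. In `C=Cc1nocc1COC` the vinyl and methoxymethyl groups sit on neighbouring ring carbons. In `C=Cc1cc(COC)on1` a ring carbon bearing hydrogen stands between them, and the methoxymethyl group sits on the ring carbon bonded to oxygen.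

Suppose you had the structures and nothing else; what would you expect? The forecaster reasoned that the new carbon-carbon bond would be the tighter of the two at the transition state. It argued that the methoxymethyl group on C3 would then press against the vinyl group on C1. It reasoned that C7 should have the larger coefficient in the frontier orbital facing C1. The forecaster thought that O5 would form its bond loosely and would tolerate the substituted carbon. The forecaster expected that the substituted carbon at oxygen path would have the lower barrier.

Unless something else is named, barriers are counted from the separated molecules and given in electronic energy, in the gas phase, at ωB97M-V/def2-TZVP//B3LYP-D3(BJ)/def2-SVP. The blind forecast that the substituted carbon at oxygen path would have the lower barrier does not hold: the barrier in electronic energy above the separated molecules at ωB97M-V/def2-TZVP//B3LYP-D3(BJ)/def2-SVP in the gas phase on the substituted carbon at carbon path, 14.2 kcal/mol, and that on the substituted carbon at oxygen path, 13.8 kcal/mol, are about the same.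

How wide is the gap between them? The barrier in electronic energy above the separated molecules at ωB97M-V/def2-TZVP//B3LYP-D3(BJ)/def2-SVP in the gas phase of the substituted carbon at oxygen path and that of the substituted carbon at carbon path lie 0.4 kcal/mol apart, which counts as about the same. And the verdict on the pair? The substituted carbon at oxygen path and the substituted carbon at carbon path lie too close to name a winner.

Now go to the saddle points themselves. On both paths the reacting atoms form a ring of five atoms, and you want to know how that ring is built. You need two yardsticks for this: by bond order is meant the Wiberg bond order in the IAO basis, by charge the IAO charge, at B3LYP-D3(BJ)/def2-SVP. Where do the two transition states stand on their paths? The transition state is early in both paths. The two paths are about the same in the mean share of their change in bond order that the two forming bonds have made, the charge on C1 and the charge on O5, all at the transition state.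

What differs, then? Take the balance between the two new bonds. The synchronicity at the transition state of the substituted carbon at carbon path, 0.92, is larger than that at the transition state of the substituted carbon at oxygen path, 0.80. Look closer at the substituted carbon at carbon path. C1-C3 and O5-C7 are about equally far along at the transition state of the substituted carbon at carbon path.

Next, turn to the two alkyne carbons, where the fork lies. The calculation has C3 with a charge of -0.10 e at the transition state of the substituted carbon at carbon path beside C7 with a charge of -0.17 e. The other orientation shows C7 with a charge of -0.25 e at the transition state of the substituted carbon at oxygen path beside C3 with a charge of -0.01 e.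

What about the two finished rings? The reaction energy in electronic energy between the separate, relaxed molecules of the two sides at ωB97M-V/def2-TZVP//B3LYP-D3(BJ)/def2-SVP in the gas phase on the substituted carbon at oxygen path, -86.2 kcal/mol, is lower than that on the substituted carbon at carbon path, -84.9 kcal/mol.

And how do the barriers look with the method that supplied the geometries? The barrier in electronic energy above the separated molecules at B3LYP-D3(BJ)/def2-SVP in the gas phase on the substituted carbon at carbon path, 9.0 kcal/mol, and that on the substituted carbon at oxygen path, 9.4 kcal/mol, are about the same.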